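Which bonds have to be made and broken in `COC(=O)[C:2](/[CH:3]=[N:1]/C(C)(C)C)=[N+:4]=[N-:8]>>COC(=O)[c:2]1[cH:3][n:1](C(C)(C)C)[n:8][n:4]1`, and what do I allow for on the barrier of a step like it?

As drawn, from left to right, this step is a ring closure of an alpha-diazoimine to a 1,2,3-triazole.

The bond to be made is N1-N8, between the imine nitrogen N1 and the terminal nitrogen N8 of the diazo group. No bond has to be broken outright: the other changes are changes of order, on C3-C2, N1-C3, C2-N4 and N4-N8.

Take the reactant piece by piece along its chain. C2 is the diazo carbon. It carries the methyl ester group, is joined to C3 by a bond drawn single, and is joined to N4 by a bond drawn double. N4 is the central nitrogen of the diazo group and bears the positive formal charge. N8, at the end of the chain, bears the negative formal charge, and N4-N8 is drawn double. C3 is the imine carbon: it carries one hydrogen and is joined to N1 by the double bond N1-C3. N1 carries the tert-butyl group.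

The five atoms N1, C3, C2, N4 and N8 make up an open chain, and the reactant has no ring. N1 and N8 are the two ends of that chain, so N1-N8 closes it.

The product has a new ring of five atoms, the triazole, with N1-N8 as its new bond. C3-C2 gains double-bond character, and N1-C3, C2-N4 and N4-N8, drawn double in the reactant, are now ring bonds. The product carries no formal charges, and N1 bears the tert-butyl group inside the ring.

On geometries from B3LYP-D3(BJ)/def2-SVP throughout: electronic energies in the gas phase, with barriers from the reactant at its lowest located minimum. The barrier of this step: 6.0 kcal/mol at B3LYP-D3(BJ)/def2-SVP; 8.4 kcal/mol at ωB97M-V/def2-TZVP; the move, +2.4 kcal/mol. Its class, 64 steps computed alike, has a median of +1.9 kcal/mol for that change, with eight of ten from +0.4 kcal/mol to +2.6 kcal/mol: this step lies inside that span. In eight of ten or more of these steps the class's median, added to the barrier at B3LYP-D3(BJ)/def2-SVP, gave the barrier at ωB97M-V/def2-TZVP to within 1.5 kcal/mol: on a next step of the class computed alike allow for that much. On this step itself 6.0 kcal/mol with the median added gives 7.9 kcal/mol, 0.5 kcal/mol from the 8.4 kcal/mol at ωB97M-V/def2-TZVP: within that allowance.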